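Take this reaction, `CC[C:7](C)=[N+:9]=[N-:4].FC(F)(F)[C:2]#[CH:8]>>CC[C@:7]1(C)[N:9]=[N:4][C:2](C(F)(F)F)=[CH:8]1`, and name what has to change: the bonds C7-C8 and N4-C2 have to be made, and no bond breaks outright. As drawn, from left to right, this step is a 1,3-dipolar cycloaddition of a diazo compound to an alkyne.

Now the partners, one at a time. What is the diazo compound `CC[C:7](C)=[N+:9]=[N-:4]`? Its carbon, C7, carries a methyl group and an ethyl group, and it is double-bonded to N9. N9 carries the formal positive charge, and it is double-bonded in turn to the end atom N4, which carries the formal negative charge. So you have a chain of three atoms, with C7 at one end and N4 at the other. And the alkyne `FC(F)(F)[C:2]#[CH:8]`? Its two carbons, C2 and C8, share a triple bond. C2 carries the trifluoromethyl group, and C8 carries a single hydrogen.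

Which end goes to which? You read that from the labels: C7, the carbon with the methyl and ethyl groups, is joined to C8, the carbon with the hydrogen, and N4 is joined to C2, the carbon with the trifluoromethyl group. What about the bonds already there? C7-N9 drops to a single bond. C8-C2 is triple on the left of the arrow and double on the right. N9-N4 is drawn as a double bond on both sides.

What is new in the product `CC[C@:7]1(C)[N:9]=[N:4][C:2](C(F)(F)F)=[CH:8]1`? You have a ring of five atoms, closed by C7-C8 and N4-C2, and both formal charges are gone. C7 now bears four different neighbours: the methyl group, the ethyl group, N9 and C8.

Gas phase, electronic energies, barriers from the separated molecules; the geometries come from B3LYP-D3(BJ)/def2-SVP. 7.0 kcal/mol at M06-2X/def2-TZVP, 5.8 kcal/mol at ωB97M-V/def2-TZVP: this step's barrier moves by -1.2 kcal/mol between the two. Of its class 226 steps are computed alike: for them that move has a median of -1.9 kcal/mol, and eight of ten lie between -2.4 kcal/mol and -1.4 kcal/mol: this step lies over the upper end of that span. A next step of this class computed alike: its barrier at M06-2X/def2-TZVP plus the class's median, give or take 0.5 kcal/mol, is what to expect at ωB97M-V/def2-TZVP: it held in eight of ten or more of these steps. Held against this step: the sum, 5.1 kcal/mol, lies 0.7 kcal/mol from the barrier at ωB97M-V/def2-TZVP, 5.8 kcal/mol: outside the allowance.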